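In `CC(C)(C)C1([S@@H+:4][SiH2-:7])CC1` the positively charged S4 carries H4 and the negatively charged Si7, and its third bond goes to a ring carbon. That ring has three carbon atoms. The same ring carbon bears a tert-butyl group here and an isobutyl group in `CC(C)CC1([S@H+:4][SiH2-:7])CC1`, and nothing else differs between the two molecules. In the tert-butyl member the atom attached to the ring is a carbon with three methyl groups; in the isobutyl member it is a methylene carbon, which leads on to a carbon with two methyl groups. The varied group therefore sits on the neighbour of S4, and on neither of the reacting atoms.

The step as drawn for the tert-butyl member is `CC(C)(C)C1([S@@H+:4][SiH2-:7])CC1>>CC(C)(C)C1([S:4][SiH3:7])CC1`. H4 moves from S4 to Si7: the Si7-H4 bond forms, the S4-H4 bond breaks, and both formal charges are gone in `CC(C)(C)C1([S:4][SiH3:7])CC1`. Does a change on the neighbour of S4 reach the barrier, and by how much? Energies are given in electronic energy at ωB97M-V/def2-TZVP//B3LYP-D3(BJ)/def2-SVP in the gas phase and a barrier is counted from the reactant at its lowest located minimum, unless something else is named. For the barrier itself, from the tert-butyl member to the isobutyl member the barrier in electronic energy above the reactant at its lowest located minimum at ωB97M-V/def2-TZVP//B3LYP-D3(BJ)/def2-SVP in the gas phase goes down by 1.6 kcal/mol, from 21.8 kcal/mol to 20.2 kcal/mol.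

Now the transition states. By bond order is meant the Wiberg bond order in the IAO basis, at B3LYP-D3(BJ)/def2-SVP. The group stands next to S4. The bond to ask about is then S4-H4, and with it Si7-H4, its partner in the hydrogen transfer. How far has each come at the saddle point? Si7-H4 and S4-H4 are about equally far along at the transition state of the tert-butyl member, and Si7-H4 and S4-H4 are about equally far along at the transition state of the isobutyl member. Along the path, the transition state is central in both members. What of the bond lengths, and how evenly do the two bonds change? Set against each other, the two members are about the same in the Si7-H4 distance, the S4-H4 distance, the mean share of their change in bond order that the two forming and breaking bonds have made and the synchronicity, all at the transition state.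

Where does the step end? The isobutyl member arrives at `CC(C)CC1([S:4][SiH3:7])CC1`, with three hydrogens on Si7, and for the two members the reaction energy in electronic energy between the reactant and the product, each at its lowest located minimum at ωB97M-V/def2-TZVP//B3LYP-D3(BJ)/def2-SVP in the gas phase for the tert-butyl member, -43.4 kcal/mol, and that for the isobutyl member, -44.2 kcal/mol, are about the same. Beside the barriers above stands a second pair, where the barrier in electronic energy above the reactant at its lowest located minimum at B3LYP-D3(BJ)/def2-SVP in the gas phase for the tert-butyl member, 17.5 kcal/mol, is higher than that for the isobutyl member, 15.3 kcal/mol.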